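Take what the forecaster saw, `CC(=O)[N-:2]/[N+:8](C)=[N:4]/C.COC[CH:7]=[CH2:1]>>COC[C@@H:7]1[N:2](C(C)=O)[N:8](C)[N:4](C)[CH2:1]1`, and its first thought: the two ends of this dipole should differ. As drawn, from left to right, this step is a 1,3-dipolar cycloaddition of an azimine to an alkene. Partner A is `C/[N:4]=[N+:8](\C)[N-:2]C(C)=O`, which bears N2, N4 and N8, and partner B is `[CH2:1]=[CH:7]COC`, which bears C1 and C7.

Let us read the drawing slowly. N2 carries the acetyl group and the formal negative charge, N8 carries a methyl group and the formal positive charge, and N4 carries the other methyl group. On the alkene, C7 bears the methoxymethyl group and C1 is the bare methylene end. The bonds that must form are N4-C1 and N2-C7, so a five-membered ring closes over N2, N8, N4, C1 and C7. N4-N8 and C1-C7 are drawn double and drop to single bonds.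

Now we follow the forecaster through its reasoning. The forecaster reasoned that the acetyl group would spread the charge on N2 and make that end the less nucleophilic one. N4 was thought to be the more electrophilic end. The forecaster judged that the ether oxygen would exert only a weak pull from one carbon away. It reasoned that C1 would be the better nucleophilic carbon and the open one. The forecaster expected N4-C1 to be the tighter contact at the saddle point, and it expected N2-C7 to be clearly the longer one. For the height of the climb, the forecaster assumed a stabilised dipole meeting an unactivated alkene. It reasoned that the acyl group would draw density away from the nucleophilic end and push the barrier up a bit. The forecaster concluded that the transition state would be early, with the longer contact still stretched and little pyramidalisation at C7.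

So we turn to the calculation and begin with the saddle point itself. The optimised structure shows a single imaginary frequency of 363i cm-1, and along the path the bonds change in one stage.

Where do the two new contacts sit? The optimised structure has N4-C1 measuring 2.04 Å at the transition state. The forecast of 2.15 Å for N4-C1 is 0.11 Å longer than the calculated value and counts as a hit. On the acetyl side of the dipole we find N2-C7 measuring 2.16 Å. The forecast of 2.45 Å for N2-C7 is 0.29 Å longer than the calculated value. For scale, the ring at the other end of the path has N4-C1 measuring 1.45 Å at the product end of the path and N2-C7 measuring 1.48 Å.

How far have the bonds travelled at the saddle point? We need a yardstick for that question. By bond order is meant the Wiberg bond order in the IAO basis, by charge the IAO charge, at B3LYP-D3(BJ)/def2-SVP. The new contacts show an N4-C1 bond order of 0.44 at the transition state and an N2-C7 bond order of 0.35. The bonds of the old framework show an N4-N8 bond order of 1.31, an N8-N2 bond order of 1.21 and a C1-C7 bond order of 1.47. N4-C1 has covered 44% of the way to its product bond order, and N2-C7 has covered 36% of the way to its product bond order. On average the two forming bonds stand at 40% of their change in bond order. The blind forecast that the transition state would be early does not hold: the transition state is central.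

That leaves the energies, and we should fix our conventions on the board before writing any of them down. What follows is electronic energy at ωB97M-V/def2-TZVP on geometries from B3LYP-D3(BJ)/def2-SVP in the gas phase wherever nothing else is named, with each barrier counted from the separated molecules. The path computed for this step runs through the exo saddle point. Over the whole step, the calculation arrives at a -53.8 kcal/mol reaction energy in electronic energy between the separate, relaxed molecules of the two sides at ωB97M-V/def2-TZVP//B3LYP-D3(BJ)/def2-SVP in the gas phase. What about the frontier orbitals of the two partners? The gap from the HOMO of partner A to the LUMO of partner B at B3LYP-D3(BJ)/def2-SVP, 6.4 eV, is larger than the gap from the HOMO of partner B to the LUMO of partner A at B3LYP-D3(BJ)/def2-SVP, 5.0 eV. And what does it cost to bend each partner into its saddle-point shape? The electronic distortion energy of partner B at B3LYP-D3(BJ)/def2-SVP in the gas phase, 11.8 kcal/mol, is larger than that of partner A, 10.2 kcal/mol. The 10.2 kcal/mol of electronic energy to distort partner A, the 11.8 kcal/mol of electronic energy to distort partner B and the electronic interaction energy of -16.4 kcal/mol between them add up to the barrier of 5.6 kcal/mol in electronic energy above the separated molecules at B3LYP-D3(BJ)/def2-SVP in the gas phase.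

One number remains on our list, the climb itself, and here we have a barrier in electronic energy above the separated molecules at ωB97M-V/def2-TZVP//B3LYP-D3(BJ)/def2-SVP in the gas phase that comes to 13.5 kcal/mol. The blind forecast of 15.0 kcal/mol for the barrier in electronic energy above the separated molecules at ωB97M-V/def2-TZVP//B3LYP-D3(BJ)/def2-SVP in the gas phase lies 1.5 kcal/mol over the calculated value and counts as a hit.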